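`[H]/[N:13]=[N+:5](/C(C)(N)N)[CH2-:8].[H][H]>>CC(N)(N)[N:5]([NH2:13])[CH3:8]` is the first reaction of this comparison, and its bond changes can be read directly from the labels. C8-Ha forms and N13-Hb forms, while Hb-Ha breaks. N5-N13, drawn double at the start, drops to a single bond. Two bonds form and one breaks, and both atoms of the hydrogen molecule end up on the other partner.

The polyatomic reactant, `[H]/[N:13]=[N+:5](/C(C)(N)N)[CH2-:8]`, is built around N5. This nitrogen carries a positive formal charge and three substituents: the methylene carbon C8 with its negative formal charge, the nitrogen N13 with one hydrogen, and a saturated carbon that bears a methyl group and two amino groups. Its partner, `[H][H]`, is molecular hydrogen, with Hb joined to Ha. In the product, `CC(N)(N)[N:5]([NH2:13])[CH3:8]`, C8 has become a methyl group and N13 an amino group, and the formal charges on N5 and C8 are gone. The carbon with the methyl group and the two amino groups is carried through unchanged. At the transition state the reacting atoms C8, N5, N13, Hb and Ha form a ring of five atoms.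

`[H]/[N:4]=[C:1](C)/[C:7]([OH:15])=[CH:10]/N>>C[C:1](=[NH2+:4])/[C:7]([O-:15])=[CH:10]/N` is the second reaction. N4-H15 forms and O15-H15 breaks. That is one bond of each kind, and H15 is the only atom that changes its neighbour. In the reactant, `[H]/[N:4]=[C:1](C)/[C:7]([OH:15])=[CH:10]/N`, C1 carries a methyl group, is doubly bonded to N4, which has one hydrogen, and is singly bonded to C7. C7 bears the hydroxyl group made of O15 and H15 and is doubly bonded to C10, which holds one hydrogen and an amino group. In the product, `C[C:1](=[NH2+:4])/[C:7]([O-:15])=[CH:10]/N`, N4 holds two hydrogens and a positive formal charge, and O15 is left with a negative formal charge. Both double bonds are drawn where they were at the start.

Read side by side, the drawings share several features. In each, a hydrogen arrives at a nitrogen that is drawn at the start with a double bond and one hydrogen. Each substrate contains amino groups that take no part in the changes described. The drawings also part in several places. The first reaction splits a bond between two hydrogens and delivers one of them to carbon; the second passes a hydrogen from oxygen to nitrogen within one skeleton. The first reaction begins with a pair of formal charges and ends with none; the second begins with none and ends with a pair. The first turns a drawn double bond between two nitrogens into a single one; the second keeps its drawn double bonds. The two cases differ in several respects at once, and a comparison of this kind isolates none of them.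

Of the features that this discussion attends to, the first reaction starts from two molecules, the second reaction from one; in both a hydrogen is among the atoms whose bonds form or break. Next come the barriers. How high is each barrier, and what becomes of it on the way from the electronic energy to a free energy?

The first reaction's barriers are counted from the separated molecules, the second's from the minimum at the reactant end of the path; all stand at ωB97M-V/def2-TZVP on geometries from B3LYP-D3(BJ)/def2-SVP in the gas phase. Zero-point and thermal terms come from the frequencies at B3LYP-D3(BJ)/def2-SVP, at 298.15 K. For the first reaction, in kcal/mol: 17.5 in electronic energy, 21.4 with zero-point energy, 19.4 as an enthalpy, 28.6 as a free energy (harmonic, 1 atm), 26.6 as a free energy (low modes after Grimme, 1 M). The barrier of the second reaction, kind by kind, in kcal/mol: 17.0 (electronic energy), 13.9 (with zero-point energy), 13.9 (enthalpy), 13.7 (free energy, harmonic, 1 atm), 14.0 (free energy, low modes after Grimme, 1 M).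

What does each correction do to each barrier? For the zero-point term, the calculation finds that adding zero-point energy moves the second reaction's barrier by -3.1 kcal/mol and the first reaction's by +3.9 kcal/mol: the second reaction's step is the lower by 7.0 kcal/mol. Among all the steps of the two sequences, the step that moves the barrier most is the entropy term in the first reaction (+9.2 kcal/mol) and zero-point energy in the second (-3.1 kcal/mol). For the passage from enthalpy onward, from enthalpy to free energy (harmonic, 1 atm) the first reaction's barrier shifts by +9.2 kcal/mol and the second reaction's by -0.2 kcal/mol; 9.4 kcal/mol lies between the two steps, and the higher one is the first reaction's. The fifth kind of energy also brings a change of standard state. At 298.15 K a move of the standard state from 1 atm to 1 M takes 1.9 kcal/mol (RT ln 24.46) off a free-energy barrier where two molecules become one saddle point, as in the first reaction; where one species goes in, as in the second reaction, it changes nothing. With that convention in place, the two barriers, within 1.0 kcal/mol of each other in electronic energy, lie 12.6 kcal/mol apart in free energy (low modes after Grimme, 1 M), the first reaction's the higher. How far does this one pair stand for others of its kind? The step from enthalpy to free energy is the higher for the reaction from two molecules, as in 100 of 100 pairs of this kind. Two molecules that move and turn freely become one structure at the saddle point; motions of whole molecules become vibrations, entropy is lost, and at 298.15 K that loss raises the free-energy barrier.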